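Drawn in full, `N[C:9](N)=[N:4]O.C[C:6](N)=[O:1]>>C[C@:6]1(N)[O:1][C:9](N)(N)[N:4]1O` is the first reaction and `C/N=[CH:12]\[NH:10]/[C:5](N)=[N:7]/O>>[H]/[N:10]=[C:5](\N)[N:7](O)/[CH:12]=N\C` is the second reaction. They share no molecule, yet each starts from a carbon that bears an amino group and is double-bonded to a nitrogen carrying a hydroxyl group.

The first reaction starts from two separate molecules. One of them, `N[C:9](N)=[N:4]O`, has a central carbon, C9, with two amino groups on it and a double bond to N4, and N4 in turn bears a hydroxyl group. The other, `C[C:6](N)=[O:1]`, is a small amide: its carbon, C6, bears a methyl group and an amino group and has a double bond to O1. Each molecule brings one double bond to the reaction, C9-N4 in the one and C6-O1 in the other. Two new bonds link the molecules. C6-N4 forms between the amide carbon and the nitrogen of the other molecule, and O1-C9 forms between the amide oxygen and the central carbon of the other molecule. In the same step C6-O1 drops to a single bond and C9-N4 drops to a single bond. Nothing leaves: every atom of the two molecules is found in the one product, `C[C@:6]1(N)[O:1][C:9](N)(N)[N:4]1O`. This product is a four-membered ring that runs from C6 to O1, on to C9, on to N4 and back to C6. Every bond in that ring is single. C6 now has four different neighbours, namely the methyl group, the amino group, O1 and N4, and the drawing marks its configuration. C9 has its two amino groups, O1 and N4. Each of these two carbons has gone from three neighbours to four. The hydroxyl group stays on N4, now a ring nitrogen with three single bonds.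

All barriers here stand at ωB97M-V/def2-TZVP on geometries from B3LYP-D3(BJ)/def2-SVP in the gas phase; the first reaction's barriers are counted from the separated molecules, the second's from the minimum at the reactant end of the path. Zero-point and thermal terms come from a frequency calculation at B3LYP-D3(BJ)/def2-SVP, at 298.15 K. For the ring closure of the two molecules, the calculation locates one saddle point. For the first reaction, in kcal/mol: 40.5 in electronic energy, 41.5 with zero-point energy, 40.4 as an enthalpy, 55.5 as a free energy (harmonic, 1 atm), 53.4 as a free energy (low modes after Grimme, 1 M).

The second reaction starts from one open chain, `C/N=[CH:12]\[NH:10]/[C:5](N)=[N:7]/O`. Read along the chain, a methyl group stands on a nitrogen that is double-bonded to C12, a carbon with one hydrogen. C12 is joined to N10, a nitrogen with one hydrogen. N10 is joined to C5, which carries an amino group and a double bond to N7, and N7 carries a hydroxyl group. One molecule goes in and one molecule comes out, `[H]/[N:10]=[C:5](\N)[N:7](O)/[CH:12]=N\C`, with the same atoms joined in a new order. The unit that moves is C12 with the methyl-bearing nitrogen attached to it. N10-C12 breaks and C12-N7 forms: the unit passes from N10 to N7, across C5. In the same step N10-C5 rises to a double bond and C5-N7 drops to a single bond. The double bond at C5 has therefore moved from N7 to N10. N10 ends with one hydrogen and a double bond to C5. N7 ends with three single bonds, to C5, to C12 and to its hydroxyl group. The double bond between C12 and the methyl-bearing nitrogen stands at both ends of the drawing, and the amino group on C5 stays where it was. Both ends of the drawing are open chains. For the passage of that unit along the chain, the calculation again locates one saddle point. The barrier of the second reaction, kind by kind, in kcal/mol: 47.7 (electronic energy), 45.6 (with zero-point energy), 45.5 (enthalpy), 45.9 (free energy, harmonic, 1 atm), 45.6 (free energy, low modes after Grimme, 1 M).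

At the saddle point of the first reaction, the atoms of both drawn molecules stand in one structure, with a ring of four reacting atoms; at the saddle point of the second reaction, four atoms of the chain form such a ring. From 1 atm to 1 M: the first reaction's free-energy barrier, in which two molecules become one saddle point, falls by 1.9 kcal/mol at 298.15 K (RT ln 24.46); the second reaction's, in which one species goes in, stays as it is. Apart from the standard state, the last step moves the first reaction's barrier by about -0.2 and the second's by about -0.2 kcal/mol: the low modes' treatment after Grimme.

Side by side, two molecules go into the first reaction, one into the second reaction; in neither is a hydrogen among the atoms whose bonds form or break. The drawings part in further ways. In the first reaction two bonds form and none breaks, and the new ring remains in the product; in the second reaction one bond forms and one breaks, and the product is a chain. The first reaction ends with two double bonds fewer than it began with, while the second ends with as many as it began with. Alike in both are the hydroxyl group on nitrogen and the amino groups, which stay on their carbons throughout.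

Between the ring closure of two molecules and the shift inside one chain, in electronic energy the second reaction's barrier is the higher by 7.2 kcal/mol; in free energy (low modes after Grimme, 1 M) the first reaction's is, by 7.8 kcal/mol: the order has turned round. The ring closure and the chain shift each pass through a ring of four atoms, one built from two molecules and one built within a single molecule. Zero-point energy gives +3.1, the step to enthalpy -1.0, the step to free energy +14.7 and the last step -1.8 kcal/mol to the first reaction's barrier less the second's: in sum +15.0 kcal/mol, from -7.2 kcal/mol in electronic energy to +7.8 kcal/mol in free energy (low modes after Grimme, 1 M); a plus raises the first reaction's barrier against the second's. No other step moves the gap as far as the step to free energy does; the parts of the step to free energy and of the last step have opposite signs. For the ring closure beside the chain shift, going from enthalpy to free energy (harmonic, 1 atm) moves the first reaction's barrier by +15.1 and the second reaction's by +0.4 kcal/mol: the first reaction's step is the higher by 14.7 kcal/mol. Two molecules of the first reaction are one structure at its saddle point. The first reaction: translation +10.9, rotation +6.1, vibrations -1.9 kcal/mol: together the step of +15.1 kcal/mol from enthalpy to free energy (harmonic, 1 atm). One molecule, the chain of the second reaction, is still one structure at its saddle point. The second reaction's step from enthalpy to free energy (harmonic, 1 atm), +0.4 kcal/mol, by its parts: 0.0 from translation, +0.1 from rotation, +0.3 kcal/mol from vibrations. Across the two drawings, translation and rotation, the motion of whole molecules, move the first reaction's barrier by +17.0 and the second reaction's by +0.1 kcal/mol: in the first reaction the vibrations give back a part of what the lost motion costs. For the two reactions drawn here, as in 100 of 100 pairs of this kind, the reaction from two molecules has the higher step from enthalpy to free energy. Where two molecules must meet, the saddle point has less freedom of motion than the separate molecules; the entropy lost, times the temperature, adds to the free-energy barrier. Taking each reaction alone, the step that moves the barrier most is the step from enthalpy to free energy (harmonic, 1 atm) in the first reaction (+15.1 kcal/mol) and the step from electronic energy to electronic energy with zero-point energy in the second (-2.1 kcal/mol).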